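Of the bonds to be made and broken in `C[C@]1(C=O)C[C@H:4]2[CH:3]=[CH:2][C@@H:5]1[C:7](=O)[O:6]2>>O=[C:7]=[O:6].C[C@]1(C=O)C[CH:4]=[CH:3][CH:2]=[CH:5]1`, two break, C5-C7 and C4-O6, and none forms. The reactant is built on a six-membered carbocycle that runs through C4, C3, C2, C5, a quaternary carbon bearing a methyl and an aldehyde group, and a methylene. A lactone bridge, made of C7 with its carbonyl oxygen and of O6, links C5 to C4. Loss of that bridge leaves carbon dioxide, in which O6-C7 rises to a double bond. In the carbocycle, C2-C3 drops to a single bond, C3-C4 rises to a double bond, and C5-C2 rises to a double bond. The ring that remains is the cyclohexadiene `C[C@@]1(C=O)C=CC=CC1`.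

As drawn, from left to right, this step is a retro-Diels-Alder loss of carbon dioxide from the bicyclic adduct of a 2-pyrone and an alkene.

The saddle point and the minima on both sides were optimised at B3LYP-D3(BJ)/def2-SVP, and every other level here is a single point on those geometries. How high does the saddle point lie, how far does that number differ from level to level, and what does each level give for the reaction energy?

Unless something else is named, barriers are counted from the reactant at its lowest located minimum and given in electronic energy, in the gas phase, at B3LYP-D3(BJ)/def2-SVP. For the departure of carbon dioxide from the bicycle, the calculation gives a 30.4 kcal/mol barrier at B3LYP-D3(BJ)/def2-SVP in the gas phase, in electronic energy, above the reactant at its lowest located minimum. The step also carries a -2.9 kcal/mol reaction energy at B3LYP-D3(BJ)/def2-SVP in the gas phase, in electronic energy, between the separate, relaxed molecules of the two sides.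

Two further levels keep the functional of the optimisation and change the basis set. One of them assigns the step a 29.8 kcal/mol barrier at B3LYP-D3(BJ)/6-31G(d)//B3LYP-D3(BJ)/def2-SVP in the gas phase, in electronic energy, above the reactant at its lowest located minimum and a -1.3 kcal/mol reaction energy at B3LYP-D3(BJ)/6-31G(d)//B3LYP-D3(BJ)/def2-SVP in the gas phase, in electronic energy, between the separate, relaxed molecules of the two sides. In terms of the shift, from B3LYP-D3(BJ)/def2-SVP to B3LYP-D3(BJ)/6-31G(d)//B3LYP-D3(BJ)/def2-SVP the barrier, counted from the reactant at its lowest located minimum, moves by 0.6 kcal/mol: the two values count as about the same; both barriers are in electronic energy in the gas phase. The other assigns it a 27.9 kcal/mol barrier at B3LYP-D3(BJ)/def2-TZVP//B3LYP-D3(BJ)/def2-SVP in the gas phase, in electronic energy, above the reactant at its lowest located minimum and a -9.4 kcal/mol reaction energy at B3LYP-D3(BJ)/def2-TZVP//B3LYP-D3(BJ)/def2-SVP in the gas phase, in electronic energy, between the separate, relaxed molecules of the two sides. Its shift is plain as well: from B3LYP-D3(BJ)/def2-SVP to B3LYP-D3(BJ)/def2-TZVP//B3LYP-D3(BJ)/def2-SVP the barrier, counted from the reactant at its lowest located minimum, falls by 2.5 kcal/mol; both barriers are in electronic energy in the gas phase.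

A change of functional comes next, and ωB97X-D/def2-SVP keeps the basis set of the optimisation. Single points there give a 37.6 kcal/mol barrier at ωB97X-D/def2-SVP//B3LYP-D3(BJ)/def2-SVP in the gas phase, in electronic energy, above the reactant at its lowest located minimum and a 0.4 kcal/mol reaction energy at ωB97X-D/def2-SVP//B3LYP-D3(BJ)/def2-SVP in the gas phase, in electronic energy, between the separate, relaxed molecules of the two sides. From B3LYP-D3(BJ)/def2-SVP to ωB97X-D/def2-SVP//B3LYP-D3(BJ)/def2-SVP the barrier, counted from the reactant at its lowest located minimum, rises by 7.2 kcal/mol; both barriers are in electronic energy in the gas phase. The same functional with another basis set gives a 34.5 kcal/mol barrier at ωB97X-D/6-311+G(d,p)//B3LYP-D3(BJ)/def2-SVP in the gas phase, in electronic energy, above the reactant at its lowest located minimum and a -4.6 kcal/mol reaction energy at ωB97X-D/6-311+G(d,p)//B3LYP-D3(BJ)/def2-SVP in the gas phase, in electronic energy, between the separate, relaxed molecules of the two sides. From B3LYP-D3(BJ)/def2-SVP to ωB97X-D/6-311+G(d,p)//B3LYP-D3(BJ)/def2-SVP the barrier, counted from the reactant at its lowest located minimum, rises by 4.1 kcal/mol; both barriers are in electronic energy in the gas phase.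

One further functional remains. Its single points give a 37.2 kcal/mol barrier at M06-2X/6-311+G(d,p)//B3LYP-D3(BJ)/def2-SVP in the gas phase, in electronic energy, above the reactant at its lowest located minimum and a -2.2 kcal/mol reaction energy at M06-2X/6-311+G(d,p)//B3LYP-D3(BJ)/def2-SVP in the gas phase, in electronic energy, between the separate, relaxed molecules of the two sides. From B3LYP-D3(BJ)/def2-SVP to M06-2X/6-311+G(d,p)//B3LYP-D3(BJ)/def2-SVP the barrier, counted from the reactant at its lowest located minimum, rises by 6.8 kcal/mol; both barriers are in electronic energy in the gas phase.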